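Study notes, reading the groups off the drawing: `Cl[C:1]([CH:9]=[C:10]=[O:8])=[O:6].C[C:3](c1ccoc1)=[O:5]>>C[C@:3]1(c2ccoc2)[O:6][C:1](Cl)=[CH:9][C:10](=[O:8])[O:5]1`.

As drawn, from left to right, this step is a [4+2] cycloaddition of an alpha-oxoketene with a carbonyl compound to a 1,3-dioxin-4-one.

On the left, C1 carries the chlorine and the carbonyl oxygen O6, and its third neighbour is C9. C9 carries one hydrogen and sits between C1 and C10. C10 is the ketene carbon, doubly bonded to C9 on one side and to O8 on the other. The run O6, C1, C9, C10 is the stretch of this molecule that ends up in the ring; O8 and the chlorine stay outside it.

On the right, the ketone carbon C3 carries a methyl group and a furan ring, and its carbonyl oxygen is O5. The furan is joined to C3 through a ring carbon that is not bonded to the furan oxygen. None of the furan atoms carries a label, and the furan is drawn the same on both sides. This molecule gives the ring its other two atoms, C3 and O5.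

Two bonds form. O6-C3 forms, tying the acid chloride oxygen to the ketone carbon, and C10-O5 forms, tying the ketone oxygen to the ketene carbon. C3-O5 drops to a single bond, O6-C1 drops to a single bond, and C9-C10 drops to a single bond. C1-C9 rises to a double bond.

New in the product is a six-membered ring with two oxygens in it. C3 now bears both ring oxygens beside its methyl group and furan ring, C1 bears the chlorine on the new double bond, and C10 bears O5 and O8.

On geometries from B3LYP-D3(BJ)/def2-SVP throughout: electronic energies in the gas phase, with barriers from the complex of the two partners.

Counted from the separated molecules this step's barrier at M06-2X/def2-TZVP is 3.7 kcal/mol: the two first bind to a complex 5.2 kcal/mol below them, and it is from that complex that the climb to the saddle point starts; so the barriers here count from it.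

The barrier of this step: 8.9 kcal/mol at M06-2X/def2-TZVP; 8.5 kcal/mol at ωB97M-V/def2-TZVP; the move, -0.4 kcal/mol.

Of its class 248 steps are computed alike: for them that move has a median of -1.1 kcal/mol, and eight of ten lie between -1.5 kcal/mol and -0.7 kcal/mol: this step lies over the upper end of that span.

Add the class's median to a barrier at M06-2X/def2-TZVP: in eight of ten or more of these steps the sum lay within 0.4 kcal/mol of the barrier at ωB97M-V/def2-TZVP; on a next step of the class allow for as much.

On this step itself 8.9 kcal/mol with the median added gives 7.8 kcal/mol, 0.7 kcal/mol from the 8.5 kcal/mol at ωB97M-V/def2-TZVP: outside that allowance; without the median added the miss is 0.4 kcal/mol; this step is one of the 248 steps counted.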